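The bonds that have to be made and broken go by the atom labels of `[CH:8]#[N+:9][O-:7].COC[C:6](C(F)F)=[O:1]>>COC[C@@:6]1(C(F)F)[O:7][N:9]=[CH:8][O:1]1`. The step drawn here, read from left to right, is a 1,3-dipolar cycloaddition of a nitrile oxide to a carbonyl group. The left side holds two molecules. One is the nitrile oxide `[CH:8]#[N+:9][O-:7]`, in which C8 carries a single hydrogen and a triple bond to N9, N9 bears a formal positive charge, and O7, bound to N9, bears a formal negative charge. The other is the ketone `COC[C:6](=[O:1])C(F)F`, whose carbonyl carbon C6 is double-bonded to O1 and carries a difluoromethyl group and a methoxymethyl group, the latter through its methylene carbon. The right side holds one molecule, `COC[C@:6]1(C(F)F)[O:1][CH:8]=[N:9][O:7]1`, with a neutral ring of five atoms in the sequence C6, O7, N9, C8, O1. Two bonds are new: C8-O1 joins the nitrile oxide's carbon to the carbonyl oxygen, and O7-C6 joins the nitrile oxide's oxygen to the carbonyl carbon. No pair of atoms is parted as drawn. Of the drawn multiple bonds, O1-C6 drops to a single bond and C8-N9 drops to a double bond. The two formal charges are gone from the product. C6 there bears O1, O7 and both side groups, and the drawing gives this centre one defined configuration. Each reaction energy is taken between the separate, relaxed molecules of the two sides; both levels are run on one set of geometries, from B3LYP-D3(BJ)/def2-SVP; the comparison is of electronic energies in the gas phase. This step's reaction energy is -35.8 kcal/mol at B3LYP-D3(BJ)/def2-SVP and -30.8 kcal/mol at B3LYP-D3(BJ)/def2-TZVP: a shift of +5.0 kcal/mol. Within the class, over 73 counted steps, shifts run from +2.8 kcal/mol to +4.9 kcal/mol in eight cases of ten, with a median of +3.9 kcal/mol; this step, one of those counted, lies over that span. As to a further step of the class, the estimate of the reaction energy at B3LYP-D3(BJ)/def2-TZVP is the value at B3LYP-D3(BJ)/def2-SVP plus 3.9 kcal/mol, usually to within 1.1 kcal/mol, as far as that span reaches from the median; what the margin covers is the shift's spread among the counted steps, not the error of either level. This step by the rule: -35.8 kcal/mol plus 3.9 kcal/mol comes to -31.9 kcal/mol, where B3LYP-D3(BJ)/def2-TZVP gives -30.8 kcal/mol, 1.1 kcal/mol away, inside the margin; a step beyond the span's end nearer the median can still lie inside the margin, which is the span's longer side.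

How often such an estimate holds was counted on some computed cases of the class; for further cases it may hold less often.

On the same geometries the more reliable ωB97M-V/def2-TZVP gives this step a reaction energy of -41.6 kcal/mol.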